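What can be read off the drawings before any number is asked for? The methyl member starts from `C[c:6]1[n:3][cH:2][n:8](N)[c:4]1N` and the hydrogen member from `N[c:4]1[cH:6][n:3][cH:2][n:8]1N`, each a ring of five atoms. In both, N8 bears an amino group and C4 bears another. Only the group on C6 is changed, and C6 is an atom that takes on a new bond. The whole step of the methyl member is `C[c:6]1[n:3][cH:2][n:8](N)[c:4]1N>>C[C:6]1(/[C:4](N)=[N:8]/N)[N:3]=[CH:2]1`. N8-C2 breaks, C6-C2 forms, and the product `C[C:6]1(/[C:4](N)=[N:8]/N)[CH:2]=[N:3]1` holds a ring of three atoms made of C2, N3 and C6.

What would one guess from that alone? The forecaster reasoned that a methyl group on C6 would make the new saturated centre more costly to build. It reasoned that C6 would turn electron-deficient as it bends toward C2, and that a methyl group should stabilise such a carbon better than a hydrogen. The forecaster expected the electronic help to outweigh the cost, and it expected the methyl member to have the lower barrier by a small margin.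

A convention is needed before any energy: energies are given in electronic energy at ωB97M-V/def2-TZVP//B3LYP-D3(BJ)/def2-SVP in the gas phase, unless something else is named, and a barrier is counted from the minimum at the reactant end of the path. On which member: the blind forecast that the methyl member would have the lower barrier holds: the barrier in electronic energy above the minimum at the reactant end of the path at ωB97M-V/def2-TZVP//B3LYP-D3(BJ)/def2-SVP in the gas phase for the hydrogen member, 89.9 kcal/mol, is higher than that for the methyl member, 88.1 kcal/mol. Between the two members, the barrier in electronic energy above the minimum at the reactant end of the path at ωB97M-V/def2-TZVP//B3LYP-D3(BJ)/def2-SVP in the gas phase of the methyl member lies 1.8 kcal/mol below that of the hydrogen member. The blind forecast of 1.5 kcal/mol for the gap by which the methyl member would lie below the other, both barriers taken in electronic energy above the minimum at the reactant end of the path at ωB97M-V/def2-TZVP//B3LYP-D3(BJ)/def2-SVP in the gas phase, came out 0.3 kcal/mol too small, which counts as a hit.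

What do the two saddle points look like? The group stands on C6. For the bond that closes there, C2-C6 at the transition state of the hydrogen member, 1.74 Å, and C6-C2 at the transition state of the methyl member, 1.73 Å, are about the same. Next comes the bond that opens at the other side of C2: N8-C2 at the transition state of the hydrogen member, 1.66 Å, is longer than that bond at the transition state of the methyl member, 1.62 Å.

How far have these bonds come? To begin with, the bond orders are of Wiberg's kind, in the IAO basis, at B3LYP-D3(BJ)/def2-SVP. By that count, the mean share of their change in bond order that the two forming and breaking bonds have made at the transition state of the hydrogen member, 45%, and that at the transition state of the methyl member, 44%, are about the same, and the transition state is central in both members. How evenly do the bonds change? The calculation finds a synchronicity of 0.88 at the transition state of the methyl member and a synchronicity of 0.93 at the transition state of the hydrogen member.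

Where does the step end? At the product side, the reaction energy in electronic energy between the minima at the two ends of the path at ωB97M-V/def2-TZVP//B3LYP-D3(BJ)/def2-SVP in the gas phase for the hydrogen member, 41.8 kcal/mol, and that for the methyl member, 42.3 kcal/mol, are about the same.

Which barriers belong to the level of the geometries? The methyl member has a 92.3 kcal/mol barrier in electronic energy above the minimum at the reactant end of the path at B3LYP-D3(BJ)/def2-SVP in the gas phase for the methyl member. The hydrogen member has a 93.8 kcal/mol barrier in electronic energy above the minimum at the reactant end of the path at B3LYP-D3(BJ)/def2-SVP in the gas phase for the hydrogen member.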